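`C[Si](C)(C)O[C@@H:4]([O:1][CH:5]=[CH2:7])[CH:6]=[CH2:9]>>C[Si](C)(C)O/[CH:4]=[CH:6]/[CH2:9][CH2:7][CH:5]=[O:1]`

`COC[C@H:4]([O:1][CH:5]=[CH2:7])[CH:6]=[CH2:9]>>COC/[CH:4]=[CH:6]/[CH2:9][CH2:7][CH:5]=[O:1]`

The pair shown is made of two reactions of a single class: from left to right as drawn, a Claisen-type [3,3]-sigmatropic rearrangement of an allyl vinyl or allyl aryl ether, sulfide or amine each time.

The trimethylsiloxy member and the methoxymethyl member share the reacting atoms O1, C4, C5, C6, C7 and C9. On the left-hand side of each stands an ether: O1 joins a vinyl group, made up of C5 and C7, to C4, which also carries a second vinyl group, made up of C6 and C9. On the right-hand side of each stands an open chain with an aldehyde group, C5 and O1, at one end and a carbon-carbon double bond, C4 and C6, at the other. In both members the C7-C9 bond forms and the O1-C4 bond breaks. C5-O1 and C4-C6 each rise to a double bond, while C7-C5 and C6-C9 each drop to a single bond.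

The one group that is changed sits on C4, an atom whose bonds change, on both sides. In the trimethylsiloxy member it is joined to C4 through its oxygen atom, so C4 bears two oxygen atoms on the left-hand side and one on the right-hand side. In the methoxymethyl member it is joined to C4 through its methylene carbon, and its oxygen atom stands one atom further off.

The reaction energies compared are electronic ones, from the single level B3LYP-D3(BJ)/def2-SVP; in the solvent model no structure is relaxed again: reactants and products stand as optimised in the gas phase; which member has the lower, that is the more negative, reaction energy is said only for differences above 1.0 kcal/mol; right-hand side less left-hand side, taken between the reactant and the product, each at its lowest located minimum: that is either member's reaction energy.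

The trimethylsiloxy member has a reaction energy of -15.9 kcal/mol in the gas phase, the methoxymethyl member one of -17.0 kcal/mol; the difference comes to 1.1 kcal/mol, and the lower value belongs to the methoxymethyl member.

In a conductor-like polarizable continuum model of acetonitrile, -18.6 kcal/mol is computed as the reaction energy of the trimethylsiloxy member, -19.4 kcal/mol as that of the methoxymethyl member: a difference of 0.8 kcal/mol, too close to call.

On paper, the methoxymethyl member's reaction forwards and the trimethylsiloxy member's backwards add up to an exchange, whose energy is the methoxymethyl member's reaction energy less the trimethylsiloxy member's.

Between the gas phase and the conductor-like model of acetonitrile the shifts in reaction energy are -2.7 kcal/mol for the trimethylsiloxy member, -2.4 kcal/mol for the methoxymethyl member; the difference between the two changes by 0.3 kcal/mol, from -1.1 kcal/mol to -0.8 kcal/mol.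

For this class the count runs over 1,477 pairs, which draw on 1,515 reactions: 0.5 kcal/mol is the median size of a difference's change, 1.1 kcal/mol that of a reaction energy's shift; in eight pairs out of ten the change is 1.1 kcal/mol or less; 1,083 pairs can be ranked in the gas phase, and in the conductor-like model of acetonitrile the ranking is unchanged in 952, reversed in none and lost, as too close, in 131; that count includes this pair.

For one more pair from the class, the difference in the gas phase serves as the estimate in the conductor-like model of acetonitrile, to within 1.1 kcal/mol eight times out of ten; of the 1,083 ranked pairs the ranking survives in 952; the 0.5 kcal/mol of a difference compares with 1.1 kcal/mol for a reaction energy on its own: at least double; agreement between the two settings is counted; the accuracy of the continuum model is a separate matter.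

This pair's own difference changes by 0.3 kcal/mol between the two settings, within the rule's 1.1 kcal/mol; in the gas phase the lower reaction energy belongs to the methoxymethyl member; in the conductor-like model of acetonitrile the call is too close.

How often such an estimate holds was counted on some computed cases of the class; for further cases it may hold less often.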